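Student: What happens to the atoms in `[CH:4]#[N+:7][CH2-:3].COC(=O)[C:2](OC(C)=O)=[CH2:6]>>COC(=O)[C@@:2]1(OC(C)=O)[CH2:3][N:7]=[CH:4][CH2:6]1`, and what margin do I keep on a further step of this kind?

Tutor: Start with the groups at the reacting atoms. In `[CH2:6]=[C:2](OC(C)=O)C(=O)OC`, C2 bears a methyl ester group and an acetoxy group, and its double-bond partner C6 bears two hydrogens; in `[CH:4]#[N+:7][CH2-:3]`, C3 bears two hydrogens, C4 bears one, and N7 stands between them.

The step drawn here, read from left to right, is a 1,3-dipolar cycloaddition of a nitrile ylide to an alkene.

As drawn, the nitrile ylide has a positive formal charge on N7 and a negative one on C3, and N7 is triply bonded to C4. The product `COC(=O)[C@:2]1(OC(C)=O)[CH2:6][CH:4]=[N:7][CH2:3]1` has no formal charges. On the product side, C4-C6 forms as a new bond, and C3-C2 forms as a second one. C6-C2 drops to a single bond, and the triple bond of the ylide appears as a carbon-nitrogen double bond. Every pair of atoms bonded on the left is still bonded on the right, so the drawing loses no connection. The product has a five-membered ring, with C2, C3, N7, C4 and C6 in that order. C2 has four neighbours other than hydrogen: C3, C6, the ester carbon and the acetoxy oxygen. It is drawn with a defined configuration.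

A reaction energy is the difference between the separate, relaxed molecules of the two sides; one set of geometries, optimised at B3LYP-D3(BJ)/def2-SVP, serves both levels; electronic energies in the gas phase are used throughout.

This step's reaction energy is -72.0 kcal/mol at B3LYP-D3(BJ)/def2-SVP and -79.1 kcal/mol at ωB97M-V/def2-TZVP: the reaction energy shifts by -7.1 kcal/mol.

Over 262 counted steps of this class, the shift has a median of -6.6 kcal/mol, eight of ten from -7.9 kcal/mol to -5.8 kcal/mol; this step is among those counted and lies inside that span.

For a further step of this class, the class's rule gives its reaction energy at ωB97M-V/def2-TZVP as the one at B3LYP-D3(BJ)/def2-SVP less 6.6 kcal/mol, with a margin of 1.3 kcal/mol (how far the span above reaches from its median); it is the shift's spread that the margin measures: how near either level comes to the true value is another matter.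

Worked on this step, -72.0 kcal/mol less 6.6 kcal/mol makes -78.6 kcal/mol; the value computed at ωB97M-V/def2-TZVP is -79.1 kcal/mol; 0.5 kcal/mol apart, inside the margin.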